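`C[C:7](=[S:9])[O:1][c:6]1ccccc1Oc1ccccc1>>C[C:7]([S:9][c:6]1ccccc1Oc1ccccc1)=[O:1]`

`C[C:7](=[S:9])[O:1][c:6]1ccccc1-c1ccccc1Cl>>C[C:7]([S:9][c:6]1ccccc1-c1ccccc1Cl)=[O:1]`

One class holds both reactions shown: taken from left to right as drawn, either one is a 1,3 shift of an aryl group from oxygen to sulfur in O-aryl thiono compounds.

Both reactions share one reacting core: a benzene ring whose carbon C6 is joined through O1 to C7, with C7 also bearing a methyl group and S9. On the left-hand side of the phenoxy member and of the 2-chlorophenyl member stands a single molecule in which O1 bridges the ring and C7, while S9 is the end atom of a double bond to C7. On the right-hand side stands a single molecule with the same atoms, now with S9 as the bridge and O1 as the end atom. The right-hand side has the new bond C6-S9, and C6-O1 is lost. O1-C7 rises to a double bond, and C7-S9 drops to a single bond. The group that is changed stands on the ring carbon next to C6, on the left-hand side and on the right-hand side alike. In the phenoxy member this ring carbon carries an oxygen atom that links it to a second, unsubstituted benzene ring. In the 2-chlorophenyl member the same ring carbon is bonded directly to a carbon of a second benzene ring, and the chlorine stands on the neighbouring carbon of that second ring, further off from C6. The neighbour C6 holds O1 on the left-hand side and S9 on the right-hand side.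

Which member has the lower, that is the more negative, reaction energy is said only for differences above 1.0 kcal/mol; one definition serves both members: right-hand side less left-hand side, taken between the reactant and the product, each at its lowest located minimum; reactants and products keep their gas-phase structures, and the solvent model is applied to these in a single-point calculation; what is compared throughout is the electronic reaction energy at B3LYP-D3(BJ)/def2-SVP. The phenoxy member's reaction energy in the gas phase amounts to -11.9 kcal/mol, the 2-chlorophenyl member's to -10.5 kcal/mol: the phenoxy member is lower in reaction energy by 1.4 kcal/mol. In a conductor-like polarizable continuum model of toluene the phenoxy member shows a reaction energy of -12.2 kcal/mol, the 2-chlorophenyl member one of -10.8 kcal/mol; the difference comes to 1.4 kcal/mol, and the lower value belongs to the phenoxy member. The difference, the 2-chlorophenyl member's reaction energy less the phenoxy member's, is itself a reaction energy: that of a formal exchange, the 2-chlorophenyl member's reaction run forwards and the phenoxy member's run backwards. On going from the gas phase to the conductor-like model of toluene the reaction energy of the phenoxy member shifts by -0.3 kcal/mol, the one of the 2-chlorophenyl member by -0.3 kcal/mol: the difference stays at +1.4 kcal/mol, the same to the tenth. For this class the count runs over 160 pairs, which draw on 145 reactions: one reaction energy shifts by 0.3 kcal/mol and a pair's difference by 0.1 kcal/mol (median sizes); in eight pairs out of ten the difference changes by 0.3 kcal/mol at most; of 60 pairs with a lower member in the gas phase, that member is still the lower in the conductor-like model of toluene in 53, the other one in none, and the call is too close in 7; this pair is one of the pairs counted for the class. If a pair is a new one of this class, the difference in the gas phase is kept as the estimate in the conductor-like model of toluene, with 0.3 kcal/mol either way covering eight cases out of ten; of the 60 ranked pairs the ranking survives in 53; single reaction energies are shifted at least twice as much, 0.3 kcal/mol against 0.1 kcal/mol in the median; agreement between the two settings is counted; the accuracy of the continuum model is a separate matter. The rule holds exactly here: the difference is the same to the tenth at both settings; in the gas phase as in the conductor-like model of toluene, the lower reaction energy belongs to the phenoxy member.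

How often such an estimate holds was counted on some computed cases of the class; for further cases it may hold less often.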